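`C[C@H:4]([N+](=O)[O-])/[CH:6]=[CH:5]\[CH:8]=[CH2:2]`

Question: for the shift of H4 along the carbon chain of `[CH2:2]=[CH:8]/[CH:5]=[CH:6]\[C@H:4](C)[N+](=O)[O-]`, how high is the barrier, and how far does that number depend on the level at which it is evaluated?

Answer. One bond is made and one is broken: H4-C2 forms and H4-C4 breaks. With labels the step is `C[C@H:4]([N+](=O)[O-])/[CH:6]=[CH:5]\[CH:8]=[CH2:2]>>C/[C:4]([N+](=O)[O-])=[CH:6]\[CH:5]=[CH:8]/[CH3:2]`. In the reactant, C4 carries a methyl group, the nitro group and H4, and it is joined through C6, C5 and C8 to the terminal methylene carbon C2. The hydrogen leaves one end of this five-carbon chain and arrives at the other end. The double bonds move along with it. C4-C6 rises to a double bond and C5-C8 rises to a double bond. C6-C5 drops to a single bond and C8-C2 drops to a single bond. The product `[CH3:2]/[CH:8]=[CH:5]\[CH:6]=[C:4](/C)[N+](=O)[O-]` is again a conjugated diene; the nitro group now stands on a carbon of a double bond, and C2 has become a methyl carbon.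

The saddle point and the minima on both sides were optimised at B3LYP-D3(BJ)/def2-SVP in the gas phase; every other level enters as a single point on those structures. A convention for the energies comes before anything else: unless something else is named, an energy here is an electronic energy at B3LYP-D3(BJ)/def2-SVP in the gas phase, and a barrier is counted from the reactant at its lowest located minimum.

How high is the barrier at the level of the geometries? The calculation finds a barrier in electronic energy above the reactant at its lowest located minimum at B3LYP-D3(BJ)/def2-SVP in the gas phase that comes to 33.3 kcal/mol. What does the step release or cost there? The two sides are separated by a reaction energy in electronic energy between the separate, relaxed molecules of the two sides at B3LYP-D3(BJ)/def2-SVP in the gas phase that comes to -6.5 kcal/mol.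

What does the dispersion term contribute? With the term left out, the same structures yield a barrier in electronic energy above the reactant at its lowest located minimum at B3LYP/def2-SVP//B3LYP-D3(BJ)/def2-SVP in the gas phase that comes to 35.3 kcal/mol. Put as a difference, at B3LYP-D3(BJ)/def2-SVP, in electronic energy, the D3(BJ) dispersion term lowers the barrier, counted from the reactant at its lowest located minimum, by 1.9 kcal/mol.

Next, the basis set is exchanged while the name of the functional stays. Here the result is a barrier in electronic energy above the reactant at its lowest located minimum at B3LYP-D3(BJ)/def2-TZVP//B3LYP-D3(BJ)/def2-SVP in the gas phase that comes to 35.3 kcal/mol. Against the starting value, set against B3LYP-D3(BJ)/def2-SVP, B3LYP-D3(BJ)/def2-TZVP//B3LYP-D3(BJ)/def2-SVP raises the barrier, counted from the reactant at its lowest located minimum, by 2.0 kcal/mol, both in electronic energy in the gas phase. The reaction energy that goes with it is a reaction energy in electronic energy between the separate, relaxed molecules of the two sides at B3LYP-D3(BJ)/def2-TZVP//B3LYP-D3(BJ)/def2-SVP in the gas phase that comes to -5.4 kcal/mol.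

Two further levels remain. The single points of one of them yield a barrier in electronic energy above the reactant at its lowest located minimum at M06-2X/def2-TZVP//B3LYP-D3(BJ)/def2-SVP in the gas phase that comes to 37.3 kcal/mol. For the shift, set against B3LYP-D3(BJ)/def2-SVP, M06-2X/def2-TZVP//B3LYP-D3(BJ)/def2-SVP raises the barrier, counted from the reactant at its lowest located minimum, by 4.0 kcal/mol, both in electronic energy in the gas phase. Its reaction energy is a reaction energy in electronic energy between the separate, relaxed molecules of the two sides at M06-2X/def2-TZVP//B3LYP-D3(BJ)/def2-SVP in the gas phase that comes to -4.4 kcal/mol. The other of them has a barrier in electronic energy above the reactant at its lowest located minimum at ωB97M-V/def2-TZVP//B3LYP-D3(BJ)/def2-SVP in the gas phase that comes to 37.8 kcal/mol. In this case, set against B3LYP-D3(BJ)/def2-SVP, ωB97M-V/def2-TZVP//B3LYP-D3(BJ)/def2-SVP raises the barrier, counted from the reactant at its lowest located minimum, by 4.4 kcal/mol, both in electronic energy in the gas phase. For the two sides of the step, this level has a reaction energy in electronic energy between the separate, relaxed molecules of the two sides at ωB97M-V/def2-TZVP//B3LYP-D3(BJ)/def2-SVP in the gas phase that comes to -3.8 kcal/mol.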